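`c1ccc([C@@H:3]([C:9]#[CH:8])[O:1][CH:7]=[CH2:2])nc1`

How far does the barrier of this step shift between two kinds of calculation, and what should I allow for on a next step of its kind?

Look at C3 in `c1ccc([C@@H:3]([C:9]#[CH:8])[O:1][CH:7]=[CH2:2])nc1>>c1ccc([CH:3]=[C:9]=[CH:8][CH2:2][CH:7]=[O:1])nc1`: it bears one hydrogen, a pyridine ring joined through the carbon next to the ring nitrogen, the ethynyl group through C9, and O1 of a vinyl ether. As drawn, from left to right, this step is a propargyl Claisen-type [3,3]-sigmatropic rearrangement to an allene.

The reactant is a vinyl ether of a propargylic alcohol. O1 links C3 to C7, C7 carries one hydrogen and a double bond to the methylene end C2, and C9 is triple-bonded to C8, which carries the terminal hydrogen. C3 is drawn with a defined configuration. The pyridine ring is the one group beyond hydrogen on the chain C2, C7, O1, C3, C9, C8, and its own ring bonds stay unchanged. These six atoms carry every change of the step, and at the saddle point they form a ring of six atoms.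

C2-C8 forms, between the methylene end and the terminal alkyne carbon. O1-C3 breaks. C7-O1 rises to a double bond and C2-C7 drops to a single bond. C3-C9 rises to a double bond, and C9-C8 goes from triple to double. What is new in the product is an allene with the pyridine ring on its C3 end, and an aldehyde at C7, joined to the C8 end of the allene through the methylene C2.

Geometries from B3LYP-D3(BJ)/def2-SVP; on them electronic energies in the gas phase, barriers from the reactant at its lowest located minimum. Between B3LYP/def2-SVP and B3LYP-D3(BJ)/def2-SVP this step's barrier moves by -1.3 kcal/mol: from 26.8 kcal/mol to 25.5 kcal/mol. Among the 112 steps of its class computed alike the median move is -2.3 kcal/mol; between -3.9 kcal/mol and -1.1 kcal/mol lie eight of ten: this step lies inside that span. A next step of this class computed alike: its barrier at B3LYP/def2-SVP plus the class's median, give or take 1.6 kcal/mol, is what to expect at B3LYP-D3(BJ)/def2-SVP: it held in eight of ten or more of these steps. For this step the sum is 24.5 kcal/mol and the barrier at B3LYP-D3(BJ)/def2-SVP 25.5 kcal/mol: 1.0 kcal/mol apart, within the allowance; without the median added the miss is 1.3 kcal/mol; this step is one of the 112 steps counted.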